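`C[N:9]1[C:2](=O)[CH2:8][C@H:4]1c1cccc(F)c1`

The bonds to settle are C8-C2, C4-N9, C8-C4 and N9-C2 in the reaction as drawn: `C[N:9]1[C:2](=O)[CH2:8][C@H:4]1c1cccc(F)c1>>C[N:9]=[C:2]=O.Fc1cccc([CH:4]=[CH2:8])c1`.

As drawn, from left to right, this step is a [2+2] cycloreversion of a beta-lactam to an alkene and an isocyanate.

What is the starting molecule? It is a four-membered ring of N9, C2, C8 and C4. C2 carries the carbonyl oxygen, C8 is a methylene, and N9 bears a methyl group. C4 bears one hydrogen and a phenyl ring with a fluorine meta to C4, and it is a stereocentre of defined configuration.

What stands on the product side? There are two separate molecules. One is methyl isocyanate, a chain of the methyl group, N9, C2 and the oxygen, with a double bond on either side of C2. The other is the alkene, in which C4 keeps the fluorinated phenyl ring and one hydrogen, and C8 is the terminal methylene. The stereocentre at C4 is gone.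

Which bonds change? C8-C2 breaks and C4-N9 breaks, and the ring opens into these two fragments. No bond joins atoms that were apart in the reactant. C8-C4 rises to a double bond, and N9-C2 rises to a double bond.

The energies are electronic, in the gas phase; only the level of the energy changes: the geometries are those of B3LYP-D3(BJ)/def2-SVP; a reaction energy is the difference between the separate, relaxed molecules of the two sides.

The reaction energy of this step is 11.6 kcal/mol at B3LYP/def2-SVP, 17.6 kcal/mol at B3LYP-D3(BJ)/def2-SVP, a shift of +6.0 kcal/mol.

For this class (46 counted steps), the shift has a median of +5.2 kcal/mol, eight of ten from +4.4 kcal/mol to +6.2 kcal/mol; among those counted, this step lies inside that span.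

For a further step in this class, add 5.2 kcal/mol to the value at B3LYP/def2-SVP, and the result estimates its reaction energy at B3LYP-D3(BJ)/def2-SVP; the margin is 1.0 kcal/mol (how far the span above reaches from its median); such a margin covers the move from one level to the other and says nothing of the error left at the second.

On this step: 11.6 kcal/mol plus 5.2 kcal/mol gives 16.8 kcal/mol; at B3LYP-D3(BJ)/def2-SVP the calculation gives 17.6 kcal/mol; the difference, 0.8 kcal/mol, is inside the margin.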